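The bonds to be made are read off `C=CC[N+:8](=[CH2:6])[O-:2].CS[C:1]#[C:9]C>>C=CC[N:8]1[CH2:6][C:1](SC)=[C:9](C)[O:2]1`: C6-C1 and O2-C9 are new, and no bond breaks outright. The step drawn here, read from left to right, is a 1,3-dipolar cycloaddition of a nitrone to an alkyne.

The nitrone `C=CC[N+:8](=[CH2:6])[O-:2]` is built around N8, which carries a formal positive charge and has three neighbours: the methylene carbon C6 through a double bond, O2 through a single bond, and the allyl group. O2 carries the formal negative charge. C6 has two hydrogens and no other substituent.

The alkyne `C[C:9]#[C:1]SC` has two different ends. C1 carries a methylthio group through sulfur, C9 carries a methyl group, and the triple bond C1-C9 joins them. The drawing pairs the ends of the two partners in one particular way: C6 bonds to C1, the carbon with sulfur on it, and O2 bonds to C9, the carbon with the methyl group on it.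

C6-N8 drops to a single bond. C1-C9 drops to a double bond. N8-O2 is drawn as a single bond on both sides of the arrow. At the saddle point the reacting atoms form a ring of five atoms. The allyl group on N8 takes no part in the change as drawn, and its carbon-carbon double bond stands on both sides of the arrow.

The product `C=CC[N:8]1[CH2:6][C:1](SC)=[C:9](C)[O:2]1` is a neutral five-membered ring with nitrogen and oxygen bonded to each other and one ring double bond, between C1 and C9. C6 is now a ring methylene between N8 and C1, C1 bears the methylthio group, and C9 bears the methyl group and O2.

Both barriers are electronic energies in the gas phase, counted from the separated molecules, on geometries from B3LYP-D3(BJ)/def2-SVP. This step's barrier is 14.8 kcal/mol at B3LYP/def2-SVP and 5.6 kcal/mol at B3LYP-D3(BJ)/def2-SVP: it moves by -9.2 kcal/mol. Eight of ten of the 194 steps of its class computed alike show a move between -9.1 kcal/mol and -6.1 kcal/mol, with a median of -7.7 kcal/mol: this step lies under the lower end of that span. For a next step of this class computed alike: add the class's median to the barrier at B3LYP/def2-SVP and allow for 1.6 kcal/mol: so near the sum came to the barrier at B3LYP-D3(BJ)/def2-SVP in eight of ten or more of these steps. Held against this step: the sum, 7.1 kcal/mol, lies 1.5 kcal/mol from the barrier at B3LYP-D3(BJ)/def2-SVP, 5.6 kcal/mol: inside the allowance.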